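`N#Cc1ccc([C:6]#[N+:1][S-:2])cc1.CS[CH:9]=[CH2:5]>>CS[C@@H:9]1[C:6](c2ccc(C#N)cc2)=[N:1][S:2][CH2:5]1`

`Fc1ccccc1[C:6]#[N+:1][S-:2].CS[CH:9]=[CH2:5]>>CS[C@@H:9]1[C:6](c2ccccc2F)=[N:1][S:2][CH2:5]1`

Read from left to right, both reactions drawn here are of one class: each is a 1,3-dipolar cycloaddition of a nitrile sulfide to an alkene.

Common to both reactions are the alkene, methyl vinyl sulfide, and the three-atom unit C6, N1 and S2 of the nitrile sulfide. In the alkene, C9 carries the methylthio group and a hydrogen, C5 is the terminal methylene end, and a double bond joins the two. In the nitrile sulfide, C6 is triply bonded to N1, which carries a formal positive charge, and N1 is bonded to S2, which carries a formal negative charge. In each reaction C6-C9 forms and S2-C5 forms. C9-C5 drops to a single bond, and C6-N1, drawn triple in the reactant, is drawn double in the product. No bond breaks as drawn. The one group that is changed is the aryl group on C6, an atom that gains a bond. The 4-cyanophenyl member has a cyano group on the ring carbon opposite the one bonded to C6; the 2-fluorophenyl member has a fluorine on the ring carbon next to the one bonded to C6. Each product is a five-membered ring of three carbons, one nitrogen and one sulfur. In it, C9 bears the methylthio group, C6 bears the aryl group, and C5 is a methylene carbon bonded to S2.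

At 1.0 kcal/mol or less a gap counts as too close to call; every barrier below is computed at B3LYP-D3(BJ)/def2-SVP in the gas phase; each structure is optimised at B3LYP-D3(BJ)/def2-SVP, and the harmonic frequencies are computed on it at the same level; a barrier means, for both members, the height above the separated molecules; for the free energies every molecule counts as an ideal gas at 1 atm and 298.15 K; the free energy, unlike the electronic energy, counts that two separate molecules give up free motion to reach one saddle point. The 4-cyanophenyl member's barrier stands at 5.5 kcal/mol and the 2-fluorophenyl member's at 6.1 kcal/mol in electronic energy: the two lie 0.6 kcal/mol apart, too close to call. In free energy the calculation gives 18.9 kcal/mol for the 4-cyanophenyl member and 20.0 kcal/mol for the 2-fluorophenyl member: the two lie 1.1 kcal/mol apart, and the 4-cyanophenyl member has the lower barrier. Between electronic energy and free energy the two barriers move by +13.4 kcal/mol (the 4-cyanophenyl member) and +13.9 kcal/mol (the 2-fluorophenyl member); the gap between the two, counted as the 2-fluorophenyl member's barrier less the 4-cyanophenyl member's, changes from +0.6 kcal/mol to +1.1 kcal/mol, by 0.5 kcal/mol. With 522 pairs of 364 reactions of this class counted, barriers move by 13.0 kcal/mol in the median, gaps by 0.5 kcal/mol, each taken without its sign; in eight of ten pairs the gap moves by 1.0 kcal/mol at most; 284 of the pairs have a gap that is called in electronic energy: in free energy the order is kept in 229 of these, turned round in 1 and too close to call in 54; this pair is among those counted. Should a further pair of this class come up, the estimate of the gap in free energy is the gap in electronic energy, to within 1.0 kcal/mol in eight cases of ten; a single barrier is another matter: its median move, 13.0 kcal/mol, is at least twice the gap's, 0.5 kcal/mol; these numbers leave aside how near the harmonic treatment comes to the truth. With 0.5 kcal/mol, the move of this pair's gap lies within the allowance of 1.0 kcal/mol; too close to call in electronic energy, the pair's order is called in free energy: the 4-cyanophenyl member has the lower barrier.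

How often such an estimate holds was counted on some computed cases of the class; for further cases it may hold less often.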